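`Br[C:8](=[CH2:7])[CH:1]=[O:3].CCO[CH:9]=[CH2:4]>>CCO[C@@H:9]1[CH2:7][C:8](Br)=[CH:1][O:3][CH2:4]1`

`F[C:8](=[CH2:7])[CH:1]=[O:3].CCO[CH:9]=[CH2:4]>>CCO[C@@H:9]1[CH2:7][C:8](F)=[CH:1][O:3][CH2:4]1`

One class holds both reactions shown: taken from left to right as drawn, either one is a hetero-Diels-Alder reaction of a heterodiene with an alkene.

The bromo member and the fluoro member differ at one position: a bromine atom stands on C8 in the bromo member, a fluorine atom in the fluoro member. On the left-hand side of each reaction stand two molecules. One is the heterodiene, the chain O3, C1, C8, C7, with double bonds C1-O3 and C7-C8 joined through the single bond C8-C1. The other is an alkene with the double bond C9-C4 and an ethoxy group on C9. On the right-hand side stands one molecule, a six-membered ring of C9, C7, C8, C1, O3 and C4. Two bonds are new there: C7-C9 forms between the methylene end of the heterodiene and the ethoxy-bearing carbon of the alkene, and O3-C4 forms between the oxygen and the methylene end of the alkene. Three double bonds of the left-hand side are gone: C7-C8, C1-O3 and C9-C4 each drop to a single bond. C8-C1 rises to a double bond. The bromine or fluorine atom sits on C8 on both sides. C8 is itself an atom whose bonds change, through C7-C8 and C8-C1. It is next to C7, an end of the new bond C7-C9, and C1 separates it from O3, an end of the new bond O3-C4.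

Lower means further towards the negative; at 1.0 kcal/mol or less apart, two reaction energies are too close to call; the four numbers rest on the structures optimised in the gas phase; right-hand side less left-hand side, taken between the separate, relaxed molecules of the two sides: that is either member's reaction energy; the level B3LYP-D3(BJ)/def2-SVP and electronic energy are common to the four reaction energies.

The bromo member's reaction energy in the gas phase amounts to -28.0 kcal/mol, the fluoro member's to -25.3 kcal/mol; the bromo member's reaction energy is the lower of the two, by 2.7 kcal/mol.

The bromo member has a reaction energy of -24.4 kcal/mol in a conductor-like polarizable continuum model of acetonitrile, the fluoro member one of -23.6 kcal/mol; neither is named as the lower, since 0.8 kcal/mol is too close to call.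

On paper, the fluoro member's reaction forwards and the bromo member's backwards add up to an exchange, whose energy is the fluoro member's reaction energy less the bromo member's.

Between the gas phase and the conductor-like model of acetonitrile the shifts in reaction energy are +3.6 kcal/mol for the bromo member, +1.7 kcal/mol for the fluoro member; the difference between the two changes by 1.9 kcal/mol, from +2.7 kcal/mol to +0.8 kcal/mol.

For 112 pairs from 141 reactions of the class, a pair's difference changes by a median of 0.6 kcal/mol, against 2.4 kcal/mol for a reaction energy alone, both as sizes; in eight pairs out of ten the change is 1.3 kcal/mol or less; a lower member can be named in the gas phase in 76 pairs: in the conductor-like model of acetonitrile the same member is lower in 73, the other in none, and the call is too close in 3; this pair was itself counted.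

On a further pair from this class, no correction is applied: the difference in the gas phase is taken over in the conductor-like model of acetonitrile, and eight times out of ten that misses by 1.3 kcal/mol or less; of the 76 ranked pairs the ranking survives in 73; for a single reaction energy the median shift is 2.4 kcal/mol, two times the difference's 0.6 kcal/mol or more; what is measured is the change of medium, not the error of the continuum model.

For this pair the rule is off by 1.9 kcal/mol, a miss outside the 1.3 kcal/mol that covers eight pairs in ten; in the gas phase the lower reaction energy belongs to the bromo member; in the conductor-like model of acetonitrile the call is too close.

How often such an estimate holds was counted on some computed cases of the class; for further cases it may hold less often.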